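I start with the drawing: `[CH:9]#[N+:5][NH-:4].C/[CH:6]=[CH:7]\OC(F)(F)F>>C[C@@H:6]1[NH:4][N:5]=[CH:9][C@@H:7]1OC(F)(F)F`. The forecaster's first thought was that the trifluoromethoxy group would decide the electronics. The step drawn here, read from left to right, is a 1,3-dipolar cycloaddition of a nitrile imine to an alkene. Partner A is `[CH:9]#[N+:5][NH-:4]`, which bears N4, N5 and C9, and partner B is `C/[CH:6]=[CH:7]\OC(F)(F)F`, which bears C6 and C7.

I read the structures next. C7 carries the trifluoromethoxy group and C6 carries the methyl group. C9-C7 forms and N4-C6 forms, and a ring of five atoms closes. C7-C6 drops to a single bond, and C9-N5 drops from a triple to a double bond. I commit to that reading and go back to the forecast.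

The forecaster reasoned that the trifluoromethyl group would pull electron density off the oxygen. It reasoned that the oxygen would still polarize the alkene. C6 should be the more nucleophilic end and C7 the more electrophilic one. On partner A, C9 should be the more electrophilic site and N4 the more nucleophilic one. The forecaster judged the pairing of C9 with C7 and N4 with C6 to be the mismatched one. The barrier should therefore sit somewhat above that of the matched orientation. Partner A should still be reactive, and that should keep the climb in check. The forecaster guessed its figure from those two considerations.

The geometry comes next. The forecaster expected C9-C7 to be shorter than N4-C6 at the transition state. It reasoned that C9 would be the more orbitally exposed end, so the carbon-carbon contact should develop sooner. The methyl group on C6 should add a little resistance to the nitrogen approach and widen that gap. The forecaster concluded that a strongly exothermic step with a reactive partner A should have an early transition state.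

Now I leave the forecast and turn to the calculation. The path has a single stage. Here the level is ωB97M-V/def2-TZVP//B3LYP-D3(BJ)/def2-SVP in the gas phase, energies are told in electronic energy and a barrier is measured from the complex of the two partners, save where something else is named. My opening energy is a 6.6 kcal/mol barrier in electronic energy above the separated molecules at B3LYP-D3(BJ)/def2-SVP in the gas phase. The climb I care about is a 14.8 kcal/mol barrier in electronic energy above the complex of the two partners at ωB97M-V/def2-TZVP//B3LYP-D3(BJ)/def2-SVP in the gas phase. The blind forecast of 15.0 kcal/mol for the barrier in electronic energy above the complex of the two partners at ωB97M-V/def2-TZVP//B3LYP-D3(BJ)/def2-SVP in the gas phase lies 0.2 kcal/mol over the calculated value and counts as a hit. The step as a whole has a -61.7 kcal/mol reaction energy in electronic energy between the minima at the two ends of the path at ωB97M-V/def2-TZVP//B3LYP-D3(BJ)/def2-SVP in the gas phase.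

Next I ask what each partner pays to reach the saddle point. The electronic distortion energy of partner B at B3LYP-D3(BJ)/def2-SVP in the gas phase, 6.3 kcal/mol, is smaller than that of partner A, 12.6 kcal/mol. Against that cost stands an electronic interaction energy of -12.4 kcal/mol between the two distorted partners at the transition state at B3LYP-D3(BJ)/def2-SVP in the gas phase. Now the frontier orbitals. The gap from the HOMO of partner B to the LUMO of partner A at B3LYP-D3(BJ)/def2-SVP, 6.4 eV, is smaller than the gap from the HOMO of partner A to the LUMO of partner B at B3LYP-D3(BJ)/def2-SVP, 6.7 eV.

I move on to the geometry of the saddle point. The optimised structure has C9-C7 measuring 2.28 Å at the transition state. The forecast of 2.20 Å for C9-C7 is 0.08 Å shorter than the calculated value and counts as a hit. The nitrogen side is my next stop. Here the structure has N4-C6 measuring 2.39 Å. The forecast of 2.40 Å for N4-C6 is 0.01 Å longer than the calculated value and counts as a hit. For scale, the ring in the product has C9-C7 measuring 1.51 Å at the product end of the path and N4-C6 measuring 1.48 Å.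

For the bonds themselves, the charges are IAO charges and the bond orders are of Wiberg's kind, in the IAO basis, at B3LYP-D3(BJ)/def2-SVP. How far have the new bonds come? The transition state carries C9-C7 with a bond order of 0.28 at the transition state and N4-C6 with a bond order of 0.23. The bonds already present in the partners show C7-C6 with a bond order of 1.61, C9-N5 with a bond order of 2.13 and N5-N4 with a bond order of 1.47. I put the new bonds on a scale from reactant to product. C9-C7 has covered 28% of the way to its product bond order, and N4-C6 has covered 24% of the way to its product bond order. On average the two forming bonds stand at 26% of their change in bond order. The blind forecast that the transition state would be early holds: the transition state is early.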